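`FC(F)(F)c1ccc([N:3]=[N+:6]=[N-:9])cc1.CO[CH:1]=[CH2:5]>>CO[C@@H:1]1[N:3](c2ccc(C(F)(F)F)cc2)[N:6]=[N:9][CH2:5]1`

`C[Si](C)(C)[N:3]=[N+:6]=[N-:9].CO[CH:1]=[CH2:5]>>CO[C@@H:1]1[N:3]([Si](C)(C)C)[N:6]=[N:9][CH2:5]1`

One class holds both reactions shown: taken from left to right as drawn, either one is a 1,3-dipolar cycloaddition of an azide to an alkene.

In both reactions the same alkene stands on the left-hand side: methyl vinyl ether, with its methoxy group on C1 and a methylene end at C5. The 4-(trifluoromethyl)phenyl member pairs it with 4-(trifluoromethyl)phenyl azide, and the trimethylsilyl member pairs it with trimethylsilyl azide. Each azide is a chain of three nitrogens, N3, N6 and N9, with a formal plus charge on N6 and a formal minus charge on N9. On the right-hand side of each member stands one neutral molecule with a ring of five atoms: C1, N3, N6, N9 and C5. Two new bonds close that ring, the same two in both members: N3-C1 forms and N9-C5 forms. C1-C5 drops to a single bond, and N3-N6 drops to a single bond as well. No bond is lost outright: every pair of atoms bonded on the left-hand side is still bonded on the right-hand side.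

The one group that changes stands on N3, itself an atom whose bonds change. In the 4-(trifluoromethyl)phenyl member, N3 carries a benzene ring through one ring carbon, and the trifluoromethyl group stands on the ring carbon opposite, away from the atoms whose bonds change. In the trimethylsilyl member, N3 carries silicon directly, with three methyl groups on the silicon. On the right-hand side each group is still on N3, now a ring nitrogen between C1 and N6.

Both reaction energies are defined alike: the difference between the separate, relaxed molecules of the two sides, with the left-hand side subtracted; the level B3LYP-D3(BJ)/def2-SVP and the gas phase are common to the four reaction energies; the four numbers rest on the structures optimised at B3LYP-D3(BJ)/def2-SVP, on which the harmonic frequencies are computed at the same level; two reaction energies within 1.0 kcal/mol of each other are too close to call; otherwise the more negative one is named as the lower; each free energy is that of ideal gases at 1 atm and 298.15 K; two molecules end as one in both reactions: translation and rotation are given up for vibration, a loss of entropy that the free energy counts and the electronic energy does not.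

In electronic energy, -28.9 kcal/mol is computed as the reaction energy of the 4-(trifluoromethyl)phenyl member, -22.7 kcal/mol as that of the trimethylsilyl member: the 4-(trifluoromethyl)phenyl member is lower in reaction energy by 6.2 kcal/mol.

For the reaction energy in free energy the calculation returns -11.6 kcal/mol for the 4-(trifluoromethyl)phenyl member and -4.8 kcal/mol for the trimethylsilyl member; the 4-(trifluoromethyl)phenyl member's reaction energy is the lower of the two, by 6.8 kcal/mol.

Subtracting the 4-(trifluoromethyl)phenyl member's reaction energy from the trimethylsilyl member's gives the energy of a formal exchange: the trimethylsilyl member's reaction forwards, the 4-(trifluoromethyl)phenyl member's backwards.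

From electronic energy to free energy, +17.3 kcal/mol is the shift of the 4-(trifluoromethyl)phenyl member's reaction energy and +17.9 kcal/mol that of the trimethylsilyl member's; the difference between the two changes by 0.6 kcal/mol, from +6.2 kcal/mol to +6.8 kcal/mol.

Within the class (490 counted pairs from 505 reactions), this change of the kind of energy shifts a reaction energy by 17.6 kcal/mol and the difference within a pair by 0.4 kcal/mol, median sizes; in eight pairs out of ten the difference changes by at most 0.7 kcal/mol; a lower member can be named in electronic energy in 350 pairs: in free energy the same member is lower in 320, the other in 1, and the call is too close in 29; this pair was itself counted.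

Looking ahead to the next pair of this class, the difference in electronic energy serves as the estimate in free energy, to within 0.7 kcal/mol eight times out of ten; in 320 of the 350 ranked pairs the lower member stays the same; single reaction energies are shifted at least twice as much, 17.6 kcal/mol against 0.4 kcal/mol in the median; whether the harmonic treatment is right in itself, these counts do not say.

In this pair the difference changes by 0.6 kcal/mol, within the rule's 0.7 kcal/mol; in electronic energy as in free energy, the lower reaction energy belongs to the 4-(trifluoromethyl)phenyl member.

How often such an estimate holds was counted on some computed cases of the class; for further cases it may hold less often.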